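`[N-:3]=[N+:4]=[O:2].C[Si](C)(C)CC[C:5]#[CH:6]`

The ring of five atoms in which the bonds change runs through O2, N4, N3, C6 and C5, and the step that closes it is drawn as `[N-:3]=[N+:4]=[O:2].C[Si](C)(C)CC[C:5]#[CH:6]>>C[Si](C)(C)CC[c:5]1[o:2][n:4][n:3][cH:6]1`.

As drawn, from left to right, this step is a 1,3-dipolar cycloaddition of nitrous oxide to an alkyne.

What are the two molecules on the left? One is nitrous oxide, `[N-:3]=[N+:4]=[O:2]`, a chain of three atoms, N3, N4 and O2, with a double bond on each side of N4. N4 carries the formal positive charge, and N3, at the end of the chain, the formal negative one. The other is `[CH:6]#[C:5]CC[Si](C)(C)C`, a terminal alkyne whose triple bond joins C5 and C6.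

What sits at the two alkyne carbons? C6 bears one hydrogen. C5 bears a chain of two methylene groups that ends at a silicon atom with three methyl groups.

What stands on the right? One molecule, `C[Si](C)(C)CCc1cnno1`, with no formal charge on any atom.

Which bonds are new? O2-C5 forms, joining the oxygen end of the chain to the carbon that bears the silyl chain. N3-C6 forms, joining the nitrogen end to the carbon that bears the hydrogen.

Which bonds are gone? No pair of bonded atoms comes apart. With the ring written in alternating single and double bonds, O2-N4 drops to a single bond and C5-C6 drops to a double bond.

The two reaction energies told here are taken between the separate, relaxed molecules of the two sides, as the product side's energy less the reactant side's; in this class two molecules become one; a single level serves throughout, B3LYP-D3(BJ)/def2-SVP in the gas phase, for geometries and harmonic frequencies too.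

This step's reaction energy: -48.1 kcal/mol in electronic energy, -44.2 kcal/mol with zero-point energy; the correction is +3.9 kcal/mol.

Joining two molecules into one turns part of their free motion into vibrations; each vibration holds zero-point energy even at absolute zero, and the product side carries more of that energy.

Over all 22,029 computed steps in which two molecules become one, whatever their class, none larger than 28 non-hydrogen atoms, the corrections centre on a median of +4.5 kcal/mol, with four in five between +3.4 kcal/mol and +5.6 kcal/mol; for a similar step of a class not counted here: add 4.5 kcal/mol to its electronic reaction energy; margin 1.1 kcal/mol. That margin comes from the classes counted, most of them cycloadditions, and holds less often outside them.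

+3.5 kcal/mol is the median correction of 56 counted steps of this one class; four in five of them lie from +3.2 kcal/mol to +3.9 kcal/mol; the step told here stands at the upper end of that range.

On a further step of the class the estimate of the reaction energy with zero-point energy is its electronic reaction energy plus 3.5 kcal/mol, give or take 0.4 kcal/mol, that range's farthest reach from its median; the two margins come from how far the corrections scatter; the error of the level itself is in neither.

This step by the coarser rule: -43.6 kcal/mol, against -44.2 kcal/mol from the calculation, a gap of 0.6 kcal/mol, inside that rule's margin of 1.1 kcal/mol.

By the class's rule the estimate is -48.1 kcal/mol plus 3.5 kcal/mol, or -44.6 kcal/mol: a gap of 0.4 kcal/mol to the computed -44.2 kcal/mol, inside that rule's margin of 0.4 kcal/mol; here the class's rule comes nearer.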